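`CC[C:9]#[N+:2][CH2-:1].COC[CH:8]=[CH2:3]>>CC[C:9]1=[N:2][CH2:1][CH2:3][C@H:8]1COC`

`[CH:9]#[N+:2][CH2-:1].COC[CH:8]=[CH2:3]>>COC[C@H:8]1[CH:9]=[N:2][CH2:1][CH2:3]1`

The pair shown is made of two reactions of a single class: each time, from left to right as drawn, a 1,3-dipolar cycloaddition of a nitrile ylide to an alkene.

Both reactions use the same alkene, `COC[CH:8]=[CH2:3]`, with the end carbon C3 and the methoxymethyl group on C8. Both nitrile ylides have the same chain of three atoms: the methylene end C1, then N2, then C9. The left-hand side is two separate molecules in each case, and the ylide is `CC[C:9]#[N+:2][CH2-:1]` in the ethyl member and `[CH:9]#[N+:2][CH2-:1]` in the hydrogen member. The right-hand side is one molecule, `CC[C:9]1=[N:2][CH2:1][CH2:3][C@H:8]1COC` in the ethyl member and `COC[C@H:8]1[CH:9]=[N:2][CH2:1][CH2:3]1` in the hydrogen member. Each of these products has a five-membered ring with one nitrogen in it.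

The changes in the bonds are the same for both members. C9-C8 forms and C1-C3 forms, and these two new bonds tie the partners into the ring. The C8-C3 double bond drops to a single bond. The carbon-nitrogen triple bond of the ylide is a double bond on the right, and the ylide's formal charges are gone. No pair of atoms bonded on the left comes apart.

The one group that is changed sits directly on C9, an atom whose bonds change: an ethyl group in the ethyl member, a hydrogen in the hydrogen member. On the left, C9 is the triple-bonded carbon at the far end of the ylide from C1. On the right, C9 is the ring carbon with the double bond to N2 and the new bond to C8.

The reaction energies compared are electronic ones, from the single level B3LYP-D3(BJ)/def2-SVP; for both members the reaction energy is taken between the separate, relaxed molecules of the two sides, right-hand side less left-hand side; the structures of reactants and products were optimised once, in the gas phase, and both media use them; lower means more negative or less positive, and a lower member is named only where the two differ by more than 1.0 kcal/mol.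

Taken in the gas phase, the reaction energy is -73.5 kcal/mol in the ethyl member's case and -72.0 kcal/mol in the hydrogen member's; the difference comes to 1.5 kcal/mol, and the lower value belongs to the ethyl member.

For the reaction energy in a conductor-like polarizable continuum model of acetonitrile the calculation returns -72.7 kcal/mol for the ethyl member and -71.6 kcal/mol for the hydrogen member; the ethyl member's reaction energy is the lower of the two, by 1.1 kcal/mol.

On paper, the hydrogen member's reaction forwards and the ethyl member's backwards add up to an exchange, whose energy is the hydrogen member's reaction energy less the ethyl member's.

On going from the gas phase to the conductor-like model of acetonitrile the reaction energy of the ethyl member shifts by +0.8 kcal/mol, the one of the hydrogen member by +0.4 kcal/mol; with its sign, the difference is +1.5 kcal/mol before and +1.1 kcal/mol after the change, 0.4 kcal/mol apart.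

For this class the count runs over 328 pairs, which draw on 315 reactions: a reaction energy shifts by 0.5 kcal/mol in the median, a difference by 0.4 kcal/mol (sizes only); eight in ten differences change by 0.7 kcal/mol at most; 225 pairs can be ranked in the gas phase, and in the conductor-like model of acetonitrile the ranking is unchanged in 216, reversed in none and lost, as too close, in 9; this pair is one of the pairs counted for the class.

If a further pair from the class is to be judged, take the difference as it stands in the gas phase and use that value in the conductor-like model of acetonitrile: eight pairs out of ten stay within 0.7 kcal/mol; the ranking is kept in 216 of 225 ranked pairs; one reaction energy alone shifts by 0.5 kcal/mol in the median, more than the 0.4 kcal/mol of a difference but short of double; whether the continuum model is right in itself, these counts do not say.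

This pair's own difference changes by 0.4 kcal/mol between the two settings, within the rule's 0.7 kcal/mol; the ranking is the same both times: the ethyl member lies lower in the gas phase and in the conductor-like model of acetonitrile.

How often such an estimate holds was counted on some computed cases of the class; for further cases it may hold less often.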